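For `C[C:8](C(N)[CH:6]=[O:4])([OH:7])[C:2](=O)O>>C[C:8](C(N)[CH:6]([OH:4])[C:2](=O)O)=[O:7]`, the bonds to make are C6-C2 and O4-H7, and the bonds to break are C2-C8 and O7-H7. A class here gathers steps in which the same bonds change; in this step a carbon-carbon bond forms, a hydrogen-oxygen bond forms, a carbon-carbon bond breaks, a hydrogen-oxygen bond breaks, a carbon-oxygen single bond becomes a double bond and a carbon-oxygen double bond becomes a single bond; its fellow members are steps that start from one molecule, from two public data sets, recomputed here. For the class it counts which bonds change and which of them share an atom, nothing else in the molecule; no member has more than 10 non-hydrogen atoms. The reactant is an open chain with no ring in it. C8 is a tertiary alcohol carbon: it carries a methyl group, the hydroxyl oxygen O7 with its hydrogen H7, the carboxylic acid carbon C2, and a carbon that bears the amino group and one hydrogen. That amino-bearing carbon is the single atom linking C8 to C6. C6 is an aldehyde carbon, with its own hydrogen and a double bond to O4. C2 carries a doubly bonded oxygen and a hydroxyl group, neither of them labelled. At the saddle point the reacting atoms form a ring of six atoms: C2, C6, O4, H7, O7 and C8. C8-O7 rises to a double bond and C6-O4 drops to a single bond. The product is an isomer of the reactant, again an open chain. New in it, C6 is a secondary alcohol carbon that bears the carboxylic acid carbon C2 and the hydroxyl group O4-H7, and C8 is a ketone carbon, bonded to the methyl group, the amino-bearing carbon and O7. Electronic energies in the gas phase, barriers from the minimum at the reactant end of the path; both levels on geometries from B3LYP-D3(BJ)/def2-SVP. 53.1 kcal/mol at B3LYP/def2-SVP, 52.4 kcal/mol at B3LYP-D3(BJ)/def2-SVP: this step's barrier moves by -0.7 kcal/mol between the two. Eight of ten of the 178 steps of its class computed alike show a move between -1.9 kcal/mol and 0.0 kcal/mol, with a median of -0.9 kcal/mol: this step lies inside that span. Here the allowance outweighs the class's median move, -0.9 kcal/mol; the barrier at B3LYP-D3(BJ)/def2-SVP of a next step computed alike is estimated by its barrier at B3LYP/def2-SVP with the class's median added, give or take 1.0 kcal/mol: the sum lay that near in eight of ten or more of the steps counted. 0.7 kcal/mol is this step's miss with nothing added, 0.2 kcal/mol its miss with the median added (53.1 kcal/mol gives 52.2 kcal/mol, against 52.4 kcal/mol at B3LYP-D3(BJ)/def2-SVP); the second is within the allowance. This step is itself among the 178 steps counted.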